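A sceptic starts with what is drawn: `N#C[C:1]1=[CH:5][C@:3]2(c3ccccc3)[CH2:8][CH2:9][C@H:4]1[CH:2]=[CH:10]2>>N#C[c:1]1[cH:4][cH:2][cH:10][c:3](-c2ccccc2)[cH:5]1.[CH2:9]=[CH2:8]`. C3 carries the phenyl group and C4 a hydrogen. The cyano group stands on C1, the neighbour of C4, and C5 links C1 to C3. On the other side, C2 and C10 link C4 to C3. The methylene carbons C8 and C9 form the third bridge between C3 and C4. Two bonds have to break, C3-C8 and C4-C9. The ring through C1, C5, C3, C10, C2 and C4 comes out as an arene, and C8 and C9 leave as `C=C`. The step drawn here, read from left to right, is a retro-Diels-Alder loss of an alkene from a bicyclooctadiene to an arene.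

What has to be known before anyone quotes a barrier for this step? Which kind of energy is meant? From which starting point does the count run? How high is the saddle point on each of those terms?

For what follows, energies are given in electronic energy at ωB97M-V/def2-TZVP//B3LYP-D3(BJ)/def2-SVP in the gas phase, unless something else is named, and a barrier is counted from the reactant at its lowest located minimum. On that convention the step has a barrier of 33.9 kcal/mol at ωB97M-V/def2-TZVP//B3LYP-D3(BJ)/def2-SVP in the gas phase, in electronic energy, above the reactant at its lowest located minimum.

What do the zero-point vibrations contribute? With them included, the calculation places a barrier of 31.3 kcal/mol at ωB97M-V/def2-TZVP//B3LYP-D3(BJ)/def2-SVP in the gas phase, in electronic energy with zero-point energy, above the reactant at its lowest located minimum.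

The enthalpy of activation is the difference in enthalpy between the saddle point and the reactant, with the vibrational and thermal terms included. The step now shows a barrier of 31.7 kcal/mol at ωB97M-V/def2-TZVP//B3LYP-D3(BJ)/def2-SVP in the gas phase, in enthalpy, above the reactant at its lowest located minimum.

And the free energy? The harmonic treatment yields a barrier of 30.9 kcal/mol at ωB97M-V/def2-TZVP//B3LYP-D3(BJ)/def2-SVP in the gas phase, in free energy (harmonic, 1 atm), above the reactant at its lowest located minimum.

Does the treatment of the low modes matter? Handling them after Grimme gives a barrier of 30.9 kcal/mol at ωB97M-V/def2-TZVP//B3LYP-D3(BJ)/def2-SVP in the gas phase, in free energy (low modes after Grimme, 1 atm), above the reactant at its lowest located minimum.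

Does the standard state matter? The two treatments then stand at a barrier of 30.9 kcal/mol at ωB97M-V/def2-TZVP//B3LYP-D3(BJ)/def2-SVP in the gas phase, in free energy (harmonic, 1 M), above the reactant at its lowest located minimum and a barrier of 30.9 kcal/mol at ωB97M-V/def2-TZVP//B3LYP-D3(BJ)/def2-SVP in the gas phase, in free energy (low modes after Grimme, 1 M), above the reactant at its lowest located minimum.

That leaves the starting point. The reactant here is one molecule, so there is no complex of two partners to ask about. The minimum at the reactant end of the path is a starting point of its own, and from it the step has a barrier of 32.9 kcal/mol at ωB97M-V/def2-TZVP//B3LYP-D3(BJ)/def2-SVP in the gas phase, in electronic energy, above the minimum at the reactant end of the path.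

Where does the step lead?

The path ends with a -3.6 kcal/mol reaction energy at ωB97M-V/def2-TZVP//B3LYP-D3(BJ)/def2-SVP in the gas phase, in electronic energy, between the minima at the two ends of the path.

The step also has a -8.9 kcal/mol reaction energy at B3LYP-D3(BJ)/def2-SVP in the gas phase, in electronic energy, between the minima at the two ends of the path.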